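`O=C(c1ccccc1)[CH2:9][CH2:4][O:8][CH:5]=[O:2]`

How far along its path does the saddle point of this step lie, and where does that place the step among others of its class?

Let us begin with the ring of atoms in which the bonds change: at the saddle point the reacting atoms form a ring of six, namely C9, H9, O2, C5, O8 and C4. To find those atoms, take the reaction as drawn, with labels on all of them but the hydrogen: `O=C(c1ccccc1)[CH2:9][CH2:4][O:8][CH:5]=[O:2]>>[OH:2][CH:5]=[O:8].O=C(c1ccccc1)[CH:9]=[CH2:4]`.

The step drawn here, read from left to right, is an ester pyrolysis (syn elimination of an acid from a carboxylic or carbonic ester).

On the left stands one molecule, `[O:2]=[CH:5][O:8][CH2:4][CH2:9]C(=O)c1ccccc1`. Read it from the phenyl end. A phenyl group carries a ketone carbonyl group, and the carbonyl carbon is joined to C9, a methylene carbon that holds H9 as one of its two hydrogens. C9 is joined to C4, another methylene carbon, and C4 is joined to O8. O8 is the singly bonded oxygen of a formate ester: it links C4 to C5, and C5 carries one hydrogen and the doubly bonded oxygen O2. On the right stand two molecules: `O=CO`, which is formic acid, and `C=CC(=O)c1ccccc1`, which is phenyl vinyl ketone.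

Now go through the bonds one at a time. H9 passes from C9 to O2: the H9-O2 bond forms and the H9-C9 bond breaks. The C4-O8 bond breaks as well, and this parts the molecule in two. Three other bonds change their order. C9-C4 rises to a double bond. O8-C5 rises to a double bond. C5-O2 drops to a single bond. The two oxygens thus trade roles: O2, the carbonyl oxygen of the ester, ends as the hydroxyl oxygen of the acid, and O8, the oxygen that linked the two parts, ends as the acid's carbonyl oxygen.

What do the reacting atoms bear beyond this? C9 carries the benzoyl group, the ketone carbonyl with its phenyl group. C4 carries two hydrogens and no further group. C5 carries its one formyl hydrogen and no carbon group. In the product drawn on the right, the ketone carbonyl group is joined directly to the new carbon-carbon double bond.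

At B3LYP-D3(BJ)/def2-SVP in the gas phase: electronic energies, counted from the minimum at the reactant end of the path; a bond's progress is the share made of its change in Wiberg bond order between the path's two ends.

This step's barrier is 40.1 kcal/mol and its reaction energy +5.0 kcal/mol.

At the saddle point H9-O2 measures 1.15 Å (bond order 0.50), H9-C9 measures 1.49 Å (bond order 0.32) and C4-O8 measures 1.78 Å (bond order 0.53).

59%: so far, on the mean, the three forming and breaking bonds have come at the saddle point; over 54 steps of the class, computed alike, the median is 53%, and the middle eight tenths run from 50% to 55%: this step lies over the upper end of that span.

These steps split at their median reaction energy, +9.6 kcal/mol: the less uphill half has its saddle points at a median of 52%, the other half at 54%: in this class the two halves do not part clearly; this step is of the less uphill half.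

Three classes computed alike, in the order of their median reaction energies, each with that median and with the median of how far the bonds have come at its saddle points: 233 steps of the kind a 1,3-dipolar cycloaddition of a diazo compound to an alkyne: -44.0 kcal/mol, 27%; 43 steps of the kind a 4 pi electrocyclic ring closure of a pentadienyl cation: -19.5 kcal/mol, 29%; this step's own class, 54 steps: +9.6 kcal/mol, 53%.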